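How high is the barrier for each of the two orientations in which `[N-]=[N+]=Nc1cccc(F)c1` can add across the double bond of `C=C(C)C(=O)C(F)(F)F`, and what sets the two transition states apart?

The answer starts from the drawn atoms. In the azide `Fc1cccc([N:4]=[N+:8]=[N-:9])c1` the chain runs N4, N8, N9: N4 carries the fluorophenyl ring, N8 is the central nitrogen with a formal positive charge, and N9 is the terminal nitrogen with a formal negative charge. In the alkene `C[C:1](C(=O)C(F)(F)F)=[CH2:6]`, C1 carries a methyl group and the trifluoromethyl ketone group, while C6 is a bare methylene end.

Each end of the azide must bond to one end of the alkene, and there are two ways to pair them. One pairing, the path called substituted carbon at terminal nitrogen, is drawn as `Fc1cccc([N:4]=[N+:8]=[N-:9])c1.C[C:1](C(=O)C(F)(F)F)=[CH2:6]>>C[C@:1]1(C(=O)C(F)(F)F)[N:9]=[N:8][N:4](c2cccc(F)c2)[CH2:6]1`: the new bonds are N4-C6 and N9-C1. The other pairing, the path called substituted carbon at substituted nitrogen, is drawn as `Fc1cccc([N:4]=[N+:8]=[N-:9])c1.C[C:1](C(=O)C(F)(F)F)=[CH2:6]>>C[C@:1]1(C(=O)C(F)(F)F)[N:4](c2cccc(F)c2)[N:8]=[N:9][CH2:6]1`: the new bonds are N4-C1 and N9-C6. Each path closes a ring of five atoms, and on each the double bond between C1 and C6 drops to a single bond, as does that between N4 and N8. In one product the nitrogen with the fluorophenyl ring is bonded to the methylene C6; in the other it is bonded to C1, the carbon with the methyl and ketone groups.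

From the structures the forecaster reasoned that the trifluoromethyl ketone would pull density out of the double bond. It reasoned that the largest lobe of the alkene's empty orbital should sit on C6. The forecaster thought that the filled orbital of the azide would be concentrated on N4, and that N9 would be the more electrophilic end. The best orbital match should then pair N4 with C6 and N9 with C1. The forecaster argued that on the rival path C1 would have to reach N4 past the aryl ring, and that the two substituted ends would meet. The forecaster expected that the substituted carbon at terminal nitrogen path would have the lower barrier, and that the preference would be clear rather than a near tie.

For the energies that now enter, unless the sentence names something else, read every energy as electronic energy at ωB97M-V/def2-TZVP on geometries from B3LYP-D3(BJ)/def2-SVP in the gas phase and every barrier as measured from the separated molecules. On the barriers of the two paths, the blind forecast that the substituted carbon at terminal nitrogen path would have the lower barrier does not hold: the barrier in electronic energy above the separated molecules at ωB97M-V/def2-TZVP//B3LYP-D3(BJ)/def2-SVP in the gas phase on the substituted carbon at substituted nitrogen path, 16.8 kcal/mol, and that on the substituted carbon at terminal nitrogen path, 16.0 kcal/mol, are about the same.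

Now each transition state in turn. The bond orders are of Wiberg's kind, in the IAO basis and the charges are IAO charges, at B3LYP-D3(BJ)/def2-SVP. On each path the reacting atoms form a ring of five atoms at the transition state, and the non-reacting carbonyl group on C1 is s-trans.

Take the pairing of N4 with C6. N4-C6 stands at 42% of its change in bond order at the transition state of the substituted carbon at terminal nitrogen path, and N9-C1 stands at 31% of its change in bond order.

Now the pairing of N4 with C1. N4-C1 stands at 27% of its change in bond order at the transition state of the substituted carbon at substituted nitrogen path, and N9-C6 stands at 48% of its change in bond order. N9-C6 is further along than N4-C1 at the transition state of the substituted carbon at substituted nitrogen path. As for where each saddle point lies along its path, the transition state is early in both paths.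

Side by side, the barrier in electronic energy above the separated molecules at ωB97M-V/def2-TZVP//B3LYP-D3(BJ)/def2-SVP in the gas phase of the substituted carbon at terminal nitrogen path and that of the substituted carbon at substituted nitrogen path lie 0.8 kcal/mol apart, which counts as about the same. The substituted carbon at terminal nitrogen path and the substituted carbon at substituted nitrogen path lie too close to name a winner.

Next come the charges at the two transition states, atom by atom. On the nitrogen that bears the ring, the charge on N4 at the transition state of the substituted carbon at terminal nitrogen path, -0.15 e, is more positive than that at the transition state of the substituted carbon at substituted nitrogen path, -0.18 e. On the terminal nitrogen, the charge on N9 at the transition state of the substituted carbon at substituted nitrogen path, -0.13 e, and that at the transition state of the substituted carbon at terminal nitrogen path, -0.13 e, are about the same. On the alkene carbons the calculation places -0.21 e on C6 at the transition state of the substituted carbon at terminal nitrogen path and -0.05 e on C1. The rival saddle point has -0.25 e on C6 at the transition state of the substituted carbon at substituted nitrogen path and 0.00 e on C1.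

For the two finished rings, the reaction energy in electronic energy between the separate, relaxed molecules of the two sides at ωB97M-V/def2-TZVP//B3LYP-D3(BJ)/def2-SVP in the gas phase on the substituted carbon at substituted nitrogen path, -26.1 kcal/mol, and that on the substituted carbon at terminal nitrogen path, -26.5 kcal/mol, are about the same. For the two transition states, the barrier in electronic energy above the separated molecules at B3LYP-D3(BJ)/def2-SVP in the gas phase on the substituted carbon at substituted nitrogen path, 9.5 kcal/mol, and that on the substituted carbon at terminal nitrogen path, 9.9 kcal/mol, are about the same.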